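`C/[CH:1]=[S+:5]/[O-:9].FC(F)(F)[C:8]#[CH:4]`

Start with what sits on the atoms that react. In the sulfine, C1 carries a methyl group and one hydrogen and is double-bonded to S5. S5 holds the formal positive charge, and O9, attached to S5, holds the formal negative charge. In the other partner, C4 is the alkyne end with one hydrogen, and C8 is the alkyne carbon that carries the trifluoromethyl group. The reaction as drawn is `C/[CH:1]=[S+:5]/[O-:9].FC(F)(F)[C:8]#[CH:4]>>C[C@H:1]1[S:5][O:9][CH:4]=[C:8]1C(F)(F)F`. As drawn, from left to right, this step is a 1,3-dipolar cycloaddition of a sulfine (a thiocarbonyl oxide) to an alkyne.

Now read the drawing atom by atom. The alkyne has two different ends, and the drawing picks one way round: the carbon end of the sulfine meets the carbon with the trifluoromethyl group, and the oxygen end meets the carbon with the hydrogen. Two bonds form, C1-C8 and O9-C4. C1-S5 drops to a single bond, and C8-C4 drops to a double bond. The ring in the product has five atoms: C1, S5, O9, C4 and C8. S5 ends up bonded to C1 and O9, and both formal charges are gone. C1 keeps its methyl group and its hydrogen and is drawn with a defined configuration. C8 keeps the trifluoromethyl group, and C4 keeps its hydrogen, so the methyl and trifluoromethyl groups end up on neighbouring ring carbons. Every atom of both partners stays in the product, and nothing leaves.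

That settles the bookkeeping, and a chemist planning this step still has questions. How high is the barrier? Where on the path does the transition state lie? And do the two new bonds change together or one after the other?

For the numbers that come next, what follows is electronic energy at B3LYP-D3(BJ)/def2-SVP in the gas phase wherever nothing else is named, with each barrier counted from the complex of the two partners. Bond orders are Wiberg bond orders in the IAO basis and charges are IAO charges.

The atoms to watch are the two pairs that end up bonded, C1 with C8 and O9 with C4. In the calculation, at 24% of the stretch of the path in which the bonds change the electronic energy at B3LYP-D3(BJ)/def2-SVP in the gas phase is 12.3 kcal/mol above the complex of the two partners, with C1-C8 at 2.51 Å (bond order 0.14), O9-C4 at 2.19 Å (0.19).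

The next place to look is the top of the climb. The transition state comes at 38% of the stretch of the path in which the bonds change, and judged by how far the bond changes have come, the transition state is early. The height of that top comes out as a 14.6 kcal/mol barrier in electronic energy above the complex of the two partners at B3LYP-D3(BJ)/def2-SVP in the gas phase, and beside it stands a 21.8 kcal/mol barrier in electronic energy above the complex of the two partners at ωB97M-V/def2-TZVP//B3LYP-D3(BJ)/def2-SVP in the gas phase.

Back to the two new bonds and the question of their order. At the transition state, O9-C4 and C1-C8 are about equally far along. Along the stretch, C1-C8 reaches half of its change at 53% of the stretch of the path in which the bonds change, and O9-C4 reaches half of its change at 52% of that stretch. Along the path the bonds change in one stage.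

Then look at the same two pairs of atoms once more, on the far side of the barrier. Next, at 97% of the stretch of the path in which the bonds change the electronic energy at B3LYP-D3(BJ)/def2-SVP in the gas phase is 42.7 kcal/mol below the complex of the two partners, with C1-C8 at 1.67 Å (bond order 0.93), O9-C4 at 1.38 Å (1.07). At 97% of that stretch the path is not yet at its end: the energy there lies 21.8 kcal/mol above the minimum at the product end of the path. The path as a whole carries a reaction energy of -64.5 kcal/mol in electronic energy between the minima at the two ends of the path at B3LYP-D3(BJ)/def2-SVP in the gas phase. Oxidised sulfur needs a larger basis than def2-SVP. On the same geometries the more reliable ωB97M-V/def2-TZVP gives this step a reaction energy of -54.2 kcal/mol.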